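`C/[CH:4]=[CH:1]\[CH:7]=[CH2:2].COC(=O)[CH:3]=[CH2:5]`

I start with what I can see. Every member uses the same diene, `[CH2:2]=[CH:7]/[CH:1]=[CH:4]\C`. One end of it, C4, carries a methyl group. The other end, C2, is a bare methylene end. Between them stand C1 and C7.

The partner is a substituted alkene. Its C5 is a methylene end, and its C3 carries the group that varies. The whole reaction, for the methoxycarbonyl member, is `C/[CH:4]=[CH:1]\[CH:7]=[CH2:2].COC(=O)[CH:3]=[CH2:5]>>COC(=O)[C@@H:3]1[C@@H:4](C)[CH:1]=[CH:7][CH2:2][CH2:5]1`.

Which bonds change? Two bonds form in every member: C2-C5 and C4-C3. C7-C1 rises to a double bond. C2-C7, C1-C4 and C5-C3 each drop to a single bond. The reacting atoms make a ring of six at the transition state in all four members. The product is a six-membered ring, and it keeps one double bond. The varying group and the methyl group end up on neighbouring ring atoms, C3 and C4.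

Now I sort the partners. In `[CH2:5]=[CH:3]C(=O)OC`, `[CH2:5]=[CH:3]C=O` and `[CH2:5]=[CH:3]C(=O)N(C)C`, a carbonyl carbon is joined to C3. That carbon carries an oxygen with a methyl group in the methoxycarbonyl member, a hydrogen in the formyl member, and a nitrogen with two methyl groups in the dimethylcarbamoyl member. So those three form one family. The odd one is `[CH2:5]=[CH:3][N+](=O)[O-]`. There, C3 is joined to a nitrogen with a formal positive charge, and that nitrogen carries two oxygens, one with a formal negative charge.

What did the structures suggest before any energy was known? The forecaster reasoned that the shared diene would drop out and the group on C3 would settle the ranking. It expected that a stronger pull on the alkene would lower its empty orbital and with it the barrier. The nitro group should pull hardest, with its cationic nitrogen and two oxygens. The formyl group should come next because nothing on its carbonyl carbon would donate back. The methoxycarbonyl group should pull less because its alkoxy oxygen would feed lone-pair density into the carbonyl. The dimethylcarbamoyl group should pull least because its nitrogen would donate still more strongly. The forecaster expected that the barriers would rise in the order nitro, formyl, methoxycarbonyl, dimethylcarbamoyl.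

Time for energies. I fix the terms: the level is ωB97M-V/def2-TZVP//B3LYP-D3(BJ)/def2-SVP in the gas phase and the energies are given in electronic energy, unless something else is named; a barrier is counted from the separated molecules.

How high are the four barriers? The blind forecast that the barriers would rise in the order the nitro member, the formyl member, the methoxycarbonyl member and the dimethylcarbamoyl member holds as far as the calculation tells them apart: in rising order of the barrier in electronic energy above the separated molecules at ωB97M-V/def2-TZVP//B3LYP-D3(BJ)/def2-SVP in the gas phase: the nitro member, 19.4 kcal/mol; the dimethylcarbamoyl member, 22.3 kcal/mol, and the formyl member, 22.3 kcal/mol, and the methoxycarbonyl member, 22.4 kcal/mol, about the same. That leaves a range of 3.0 kcal/mol between the lowest and the highest value of the barrier in electronic energy above the separated molecules at ωB97M-V/def2-TZVP//B3LYP-D3(BJ)/def2-SVP in the gas phase in the series.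

I take one other quantity at a time. Reaction energy comes up now: what does closing the ring release in each member?

In rising order of the reaction energy in electronic energy between the separate, relaxed molecules of the two sides at ωB97M-V/def2-TZVP//B3LYP-D3(BJ)/def2-SVP in the gas phase: the nitro member, -51.5 kcal/mol; the dimethylcarbamoyl member, -47.7 kcal/mol, and the methoxycarbonyl member, -46.8 kcal/mol, about the same; the formyl member, -44.6 kcal/mol.

Next I go to the geometry of the saddle point and measure the two forming bonds. I begin at the methylene ends.

In rising order of the length of C2-C5 at the transition state: the formyl member, 2.05 Å; the dimethylcarbamoyl member, 2.11 Å, and the nitro member, 2.11 Å, and the methoxycarbonyl member, 2.12 Å, about the same.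

Now the other forming bond, at the end that carries the methyl group.

In rising order of the length of C4-C3 at the transition state: the methoxycarbonyl member, 2.43 Å, and the nitro member, 2.43 Å, and the dimethylcarbamoyl member, 2.44 Å, about the same; the formyl member, 2.57 Å.

Lengths alone do not tell me how far each bond has come, so I need a measure for that. Here it is: the bond orders are of Wiberg's kind, in the IAO basis, at B3LYP-D3(BJ)/def2-SVP.

I go through the members in the same sequence. Methoxycarbonyl comes up now.

C2-C5 has covered 43% of the way to its product bond order at the transition state of the methoxycarbonyl member, and C4-C3 has covered 27% of the way to its product bond order.

Now the formyl member.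

C2-C5 has covered 48% of the way to its product bond order at the transition state of the formyl member, and C4-C3 has covered 22% of the way to its product bond order.

The nitro member is next.

C2-C5 has covered 43% of the way to its product bond order at the transition state of the nitro member, and C4-C3 has covered 25% of the way to its product bond order.

One member remains, the dimethylcarbamoyl one.

C2-C5 has covered 44% of the way to its product bond order at the transition state of the dimethylcarbamoyl member, and C4-C3 has covered 28% of the way to its product bond order.

Where on the path does the saddle point stand, then? The transition state is early in all four members.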